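In `C[n:3]1[n:6][n:7][c:4](-c2ccc(Cc3ccccc3)o2)[n:1]1>>C[N-:3][N+:1]#[C:4]c1ccc(Cc2ccccc2)o1.[N:6]#[N:7]` two bonds have to break, C4-N7 and N3-N6. The five-membered ring holds C4 and four nitrogens; N3 carries the methyl group and C4 carries the furan ring with its benzyl group. N6 and N7 leave as dinitrogen, while N3, N1 and C4 remain as an open chain. As drawn, from left to right, this step is a loss of dinitrogen from a 2,5-disubstituted tetrazole to a nitrile imine.

How high is the saddle point between these two ends of the step? For the count, the level is ωB97M-V/def2-TZVP//B3LYP-D3(BJ)/def2-SVP in the gas phase and the energies are given in electronic energy, unless something else is named; a barrier is counted from the reactant at its lowest located minimum. The calculation finds a barrier in electronic energy above the reactant at its lowest located minimum at ωB97M-V/def2-TZVP//B3LYP-D3(BJ)/def2-SVP in the gas phase that comes to 50.8 kcal/mol.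

What does zero-point energy do to that figure? With it included, the saddle point stands at a barrier in electronic energy with zero-point energy above the reactant at its lowest located minimum at ωB97M-V/def2-TZVP//B3LYP-D3(BJ)/def2-SVP in the gas phase that comes to 47.1 kcal/mol. Going from electronic energy to electronic energy with zero-point energy at B3LYP-D3(BJ)/def2-SVP in the gas phase lowers the barrier, counted from the reactant at its lowest located minimum, by 3.7 kcal/mol.

What is the next kind of energy? The enthalpy of activation is the enthalpy difference between the saddle point and the reactant at a stated temperature, with the thermal terms added to the zero-point energy. For this step the figure is a barrier in enthalpy above the reactant at its lowest located minimum at ωB97M-V/def2-TZVP//B3LYP-D3(BJ)/def2-SVP in the gas phase that comes to 47.8 kcal/mol.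

And the free energy? The harmonic treatment gives a barrier in free energy (harmonic, 1 atm) above the reactant at its lowest located minimum at ωB97M-V/def2-TZVP//B3LYP-D3(BJ)/def2-SVP in the gas phase that comes to 46.2 kcal/mol. Going from electronic energy to free energy (harmonic, 1 atm) at B3LYP-D3(BJ)/def2-SVP in the gas phase lowers the barrier, counted from the reactant at its lowest located minimum, by 4.6 kcal/mol. The treatment of low modes gives a barrier in free energy (low modes after Grimme, 1 atm) above the reactant at its lowest located minimum at ωB97M-V/def2-TZVP//B3LYP-D3(BJ)/def2-SVP in the gas phase that comes to 46.5 kcal/mol.

Does the standard state count for anything here? Under the other standard state, the harmonic treatment gives a barrier in free energy (harmonic, 1 M) above the reactant at its lowest located minimum at ωB97M-V/def2-TZVP//B3LYP-D3(BJ)/def2-SVP in the gas phase that comes to 46.2 kcal/mol. The treatment of low modes then gives a barrier in free energy (low modes after Grimme, 1 M) above the reactant at its lowest located minimum at ωB97M-V/def2-TZVP//B3LYP-D3(BJ)/def2-SVP in the gas phase that comes to 46.5 kcal/mol.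

From where is the barrier counted? The step begins from one molecule, so there are no two partners to hold apart. Every figure so far starts from the reactant at its lowest located minimum. The second zero gives a barrier in electronic energy above the minimum at the reactant end of the path at ωB97M-V/def2-TZVP//B3LYP-D3(BJ)/def2-SVP in the gas phase that comes to 50.8 kcal/mol.

Where does the step lead? The step shows a 21.2 kcal/mol reaction energy in electronic energy between the minima at the two ends of the path at B3LYP-D3(BJ)/def2-SVP in the gas phase. The step also shows a 23.3 kcal/mol reaction energy in electronic energy between the minima at the two ends of the path at ωB97M-V/def2-TZVP//B3LYP-D3(BJ)/def2-SVP in the gas phase.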